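Two bonds are at stake in `Cc1cccc([C:9](C)=[O+:5][BH-:4](C)C)c1>>Cc1cccc([C@@H:9](C)[O:5][B:4](C)C)c1`: H4-C9 forms and B4-H4 breaks. As drawn, from left to right, this step is a hydride shift from boron to carbon in the Lewis adduct of a borane and a carbonyl compound.

What can be read from the drawing? On the left, C9 carries a methyl group and a methyl-substituted benzene ring, and it is doubly bonded to O5. O5 bears a formal positive charge. B4 bears a formal negative charge and carries two methyl groups as well as H4. On the right, both formal charges are gone, C9-O5 drops to a single bond, and the former H4 sits on C9. Two questions are open. How high is the barrier to this shift of H4, and how much does that number differ from one level to another?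

The saddle point and the minima on both sides were optimised at one level, and each other level is a single point on those geometries. The level is B3LYP-D3(BJ)/def2-SVP in the gas phase and the energies are given in electronic energy, unless something else is named; a barrier is counted from the reactant at its lowest located minimum.

What does the geometry's own level give? This step has a 13.2 kcal/mol barrier in electronic energy above the reactant at its lowest located minimum at B3LYP-D3(BJ)/def2-SVP in the gas phase.

And the single points? Two of them share one basis set. The first of these two gives a 15.1 kcal/mol barrier in electronic energy above the reactant at its lowest located minimum at B3LYP/6-31G(d)//B3LYP-D3(BJ)/def2-SVP in the gas phase. The second gives a 13.0 kcal/mol barrier in electronic energy above the reactant at its lowest located minimum at B3LYP-D3(BJ)/6-31G(d)//B3LYP-D3(BJ)/def2-SVP in the gas phase. The next single point pairs the functional of the geometry with another basis set, and it gives a 13.0 kcal/mol barrier in electronic energy above the reactant at its lowest located minimum at B3LYP-D3(BJ)/def2-TZVP//B3LYP-D3(BJ)/def2-SVP in the gas phase. Two levels remain, each with a functional of its own. One gives an 11.8 kcal/mol barrier in electronic energy above the reactant at its lowest located minimum at M06-2X/def2-TZVP//B3LYP-D3(BJ)/def2-SVP in the gas phase. The other gives a 12.5 kcal/mol barrier in electronic energy above the reactant at its lowest located minimum at ωB97X-D/6-311+G(d,p)//B3LYP-D3(BJ)/def2-SVP in the gas phase.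

Now the other end of the path: what is the energy of the step as a whole? The geometry's own level has a -37.1 kcal/mol reaction energy in electronic energy between the separate, relaxed molecules of the two sides at B3LYP-D3(BJ)/def2-SVP in the gas phase. The two single points with the shared basis set give a -35.7 kcal/mol reaction energy in electronic energy between the separate, relaxed molecules of the two sides at B3LYP/6-31G(d)//B3LYP-D3(BJ)/def2-SVP in the gas phase and a -36.4 kcal/mol reaction energy in electronic energy between the separate, relaxed molecules of the two sides at B3LYP-D3(BJ)/6-31G(d)//B3LYP-D3(BJ)/def2-SVP in the gas phase. The next one gives a -36.5 kcal/mol reaction energy in electronic energy between the separate, relaxed molecules of the two sides at B3LYP-D3(BJ)/def2-TZVP//B3LYP-D3(BJ)/def2-SVP in the gas phase. The remaining two give a -40.8 kcal/mol reaction energy in electronic energy between the separate, relaxed molecules of the two sides at M06-2X/def2-TZVP//B3LYP-D3(BJ)/def2-SVP in the gas phase and a -39.3 kcal/mol reaction energy in electronic energy between the separate, relaxed molecules of the two sides at ωB97X-D/6-311+G(d,p)//B3LYP-D3(BJ)/def2-SVP in the gas phase.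

How large is each shift of the barrier against the geometry's own level? Taking the levels in the same order, going from B3LYP-D3(BJ)/def2-SVP to B3LYP/6-31G(d)//B3LYP-D3(BJ)/def2-SVP, in electronic energy in the gas phase, raises the barrier, counted from the reactant at its lowest located minimum, by 1.9 kcal/mol. For the second level with the shared basis set, going from B3LYP-D3(BJ)/def2-SVP to B3LYP-D3(BJ)/6-31G(d)//B3LYP-D3(BJ)/def2-SVP, in electronic energy in the gas phase, moves the barrier, counted from the reactant at its lowest located minimum, by 0.2 kcal/mol, which counts as about the same. Then, with the basis set changed, going from B3LYP-D3(BJ)/def2-SVP to B3LYP-D3(BJ)/def2-TZVP//B3LYP-D3(BJ)/def2-SVP, in electronic energy in the gas phase, moves the barrier, counted from the reactant at its lowest located minimum, by 0.2 kcal/mol, which counts as about the same. Of the two remaining levels, going from B3LYP-D3(BJ)/def2-SVP to M06-2X/def2-TZVP//B3LYP-D3(BJ)/def2-SVP, in electronic energy in the gas phase, lowers the barrier, counted from the reactant at its lowest located minimum, by 1.4 kcal/mol. Finally, going from B3LYP-D3(BJ)/def2-SVP to ωB97X-D/6-311+G(d,p)//B3LYP-D3(BJ)/def2-SVP, in electronic energy in the gas phase, moves the barrier, counted from the reactant at its lowest located minimum, by 0.7 kcal/mol, which counts as about the same.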